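At the reactant end of the path, before any bond has started to change, there stands one neutral molecule, `C[Se@@](=O)C(C)(C)C=O`, and the reaction as a whole is drawn as `C[Se@@:5](=[O:1])[C@@:2](C)(C=O)[CH3:8]>>C[Se:5][OH:1].C[C:2](C=O)=[CH2:8]`. The step drawn here, read from left to right, is a selenoxide syn elimination.

Consider the reactant atom by atom. Se5 has three neighbours: a methyl group, the oxygen O1, joined to it by a double bond, and the carbon C2. C2 bears no hydrogen. Its four neighbours are Se5, a methyl group, a formyl group and C8. C8 is itself the carbon of a second methyl group on C2, and H8 is one of its three hydrogens. The formyl group therefore stands on the very carbon that carries the selenium, and the hydrogen that will move stands on a neighbouring carbon, two bonds away from selenium's carbon-bound side.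

Five bonds among these atoms change in the step. One bond forms: H8-O1 is the new bond, and it gives the oxygen its hydrogen. Two bonds break: H8-C8 is lost from the methyl carbon, and C2-Se5 is lost between carbon and selenium, which parts the molecule in two. The remaining two bonds change their order: C8-C2 rises to a double bond, and Se5-O1 drops to a single bond.

The two products can be read off from this list. One is the selenenic acid `C[Se:5][OH:1]`, in which Se5 keeps its methyl group and is bound through O1, and O1 now bears the former H8. The other is methacrolein, `[CH2:8]=[C:2](C)C=O`, in which C8 has become a methylene end with two hydrogens, and C2 has three neighbours: C8, the methyl group and the formyl group. The new carbon-carbon double bond and the carbon-oxygen double bond of the formyl group are separated by one single bond. The methyl group on Se5, the methyl group on C2 and the formyl group all stay attached as they were, and every species as drawn is neutral.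

The drawn ends say nothing of how far each bond has moved between them. At the saddle point the reacting atoms O1, Se5, C2, C8 and H8 form a ring of five atoms.

At B3LYP-D3(BJ)/def2-SVP in the gas phase: electronic energies, counted from the minimum at the reactant end of the path; a bond's progress is the share made of its change in Wiberg bond order between the path's two ends. 13.2 kcal/mol up to the saddle point, -9.3 kcal/mol from end to end of the path. At the saddle point H8-O1 measures 1.36 Å (bond order 0.34), H8-C8 measures 1.26 Å (bond order 0.56) and C2-Se5 measures 2.66 Å (bond order 0.33). There the three forming and breaking bonds have come 45% of their way on the mean; in its class, 73 steps computed alike, the median is 46% and eight of ten lie between 44% and 48%: this step lies at the lower edge of that span, within a point of its end. Cut in two at their median reaction energy, -6.7 kcal/mol, these steps stand so: the more downhill half has its saddle points at a median of 46%, the other half at 47%: within a point of each other: in this class the two halves do not part; this step is of the more downhill half. Three classes, computed alike and ordered by their median reaction energies, each with that median and, behind it, the median of how far the bonds have come at its saddle points: 95 steps of the kind a 1,5-electrocyclisation of a C-vinyl azomethine ylide: -40.9 kcal/mol, 31%; 131 steps of the kind a transfer of two hydrogens from formic acid to a carbonyl group, drawn as one step: -17.1 kcal/mol, 42%; this step's own class, 73 steps: -6.7 kcal/mol, 46%. On a next step of this step's class allow for 2 points to either side of the class's median: eight of ten or more of its steps lie within that. This step's barrier is better taken from ωB97M-V/def2-TZVP, which on the same geometries gives 22.6 kcal/mol.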